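Let us start from the drawing and from what sits on the reacting atoms: `C/[N:2]=[N+:5](\C)[N-:8]c1c(F)c(F)c(F)c(F)c1F.[CH:3]#[CH:9]>>C[N:2]1[N:5](C)[N:8](c2c(F)c(F)c(F)c(F)c2F)[CH:9]=[CH:3]1`. As drawn, from left to right, this step is a 1,3-dipolar cycloaddition of an azimine to an alkyne.

Take the left-hand molecule, `C/[N:2]=[N+:5](\C)[N-:8]c1c(F)c(F)c(F)c(F)c1F`. What sits on its three nitrogens? N2 carries a methyl group and is drawn with a double bond to N5. N5 carries the second methyl group and a formal positive charge, and it is bonded on to N8. N8 carries a formal negative charge and a pentafluorophenyl ring, with fluorine on all five of the ring carbons that are free to take it. You can see the chain at once: N2, N5 and N8 stand in a row with N5 in the middle, so the two methyl groups sit on neighbouring nitrogens, and the fluorinated ring sits on an end nitrogen.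

And the partner? It is acetylene, `[CH:3]#[CH:9]`: C3 and C9 are joined by a triple bond, and each carries one hydrogen. Which bonds must form? The labels give you two, N2-C3 and N8-C9, one at each end of the nitrogen chain. What happens to the bonds already there? N2-N5 drops to a single bond, and C3-C9 drops to a double bond. What do you get in `C[N:2]1[CH:3]=[CH:9][N:8](c2c(F)c(F)c(F)c(F)c2F)[N:5]1C`? You get a five-membered ring of N2, N5, N8, C9 and C3, with no formal charge on any atom.

Every barrier is taken from the separated molecules; the structures are the gas-phase ones throughout, and a solvent model is laid on them in single-point calculations; barriers are told in electronic energy, at B3LYP-D3(BJ)/def2-SVP. For this step the calculation gives a barrier of 18.5 kcal/mol in a conductor-like polarizable continuum model of acetonitrile and of 17.6 kcal/mol in the SMD (solvation model based on density) continuum model of acetonitrile; that makes a shift of -0.9 kcal/mol. Taking the 418 counted steps of the class together, the same change of model shifts the barrier by -1.0 kcal/mol in the median, and by -1.5 kcal/mol to -0.5 kcal/mol in eight of ten; this step belongs to those counted and lies within that span. When a further step of the class is taken up, the class's rule gives that step's barrier in the SMD model of acetonitrile as the one in the conductor-like model of acetonitrile less 1.0 kcal/mol, the margin being 0.5 kcal/mol, the span's greatest distance from the median; the margin is on the shift alone, not on how true either model is. Taking this step as the case, 18.5 kcal/mol less 1.0 kcal/mol is 17.5 kcal/mol, and the calculation in the SMD model of acetonitrile has 17.6 kcal/mol, a distance of 0.1 kcal/mol, inside the margin; had nothing been taken off, 0.9 kcal/mol would lie between the two. On the same geometries the more reliable ωB97M-V/def2-TZVP puts this step's gas-phase barrier 7.0 kcal/mol higher than B3LYP-D3(BJ)/def2-SVP does.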